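The forecaster could see the structures, the bonds that change, the level and the medium. It could see no number of the calculation. I start where it started, with the drawing.

Here is the step: `O=S(=O)(c1ccccc1)[N:3]=[N+:5]=[N-:7].C/[CH:9]=[CH:6]\CC#N>>C[C@H:9]1[N:3](S(=O)(=O)c2ccccc2)[N:5]=[N:7][C@H:6]1CC#N`.

As drawn, from left to right, this step is a 1,3-dipolar cycloaddition of an azide to an alkene.

Partner A is `[N-:7]=[N+:5]=[N:3]S(=O)(=O)c1ccccc1`, which bears N3, N5 and N7, and partner B is `C/[CH:9]=[CH:6]\CC#N`, which bears C6 and C9.

I read the atoms one at a time. N3 carries the sulfonyl group, and the phenyl ring hangs on the sulfur. N5 is the middle nitrogen. N7 is the terminal nitrogen. C9 carries the methyl group. C6 carries the cyanomethyl group. The alkene is drawn cis. The cyano group is drawn alike on both sides, so I leave it alone.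

Now the changes. N3-C9 forms. N7-C6 forms. So a ring closes, and it has five atoms: N3, N5, N7, C6 and C9. N3-N5 drops to a single bond. C9-C6 drops to a single bond. In the product N3 sits between N5 and C9 and still holds the sulfonyl group. The methyl group and the cyanomethyl group end up on neighbouring ring carbons. That is all the drawing gives me.

Next comes the forecaster's road from that drawing to its guesses. The forecaster reasoned that the sulfonyl group pulls electron density from the azide. It reasoned that this would lower the unoccupied orbital of the azide. It thought the favorable pairing would have the alkene donating into the azide. The forecaster expected the larger coefficient on the electrophilic side to sit on the terminal N7. It argued that the methyl group on C9 should raise the density at C6. The forecaster concluded that N7-C6 should be the shorter partial bond and that N3-C9 should be the longer one. It expected both partial bonds to stay long beside their product values. The forecaster judged the transition state central. It thought the loss of translational and rotational entropy would weigh heavily on the free-energy barrier. It expected the cis alkene with its cyanomethyl group to add somewhat to that barrier.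

Those are the commitments. I open the calculation and take them in turn: lengths, then progress, then cost.

The path runs in one stage. I go straight to the saddle point. It has a single imaginary frequency of 357i cm-1. There the reacting atoms form a ring of five atoms.

I take the sulfonyl end of partner A. The optimised structure has N3-C9 at 2.18 Å at the transition state. The forecast of 2.25 Å for N3-C9 is 0.07 Å longer than the calculated value and counts as a hit.

Now the terminal end of partner A. Here the calculation places N7-C6 at 2.12 Å. The forecast of 2.10 Å for N7-C6 is 0.02 Å shorter than the calculated value and counts as a hit.

What does the motion across the saddle point look like? Of the stretching of the two forming bonds in the imaginary mode, N3-C9 makes up 36%. Of the stretching of the two forming bonds in the imaginary mode, N7-C6 makes up 64%.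

I want a yardstick for those distances. The finished ring has N3-C9 at 1.48 Å at the product end of the path and N7-C6 at 1.49 Å.

How far have the bonds come at the saddle point? The bond orders are of Wiberg's kind, in the IAO basis and the charges are IAO charges, at B3LYP-D3(BJ)/def2-SVP. The forming bonds carry a bond order of 0.29 for N3-C9 at the transition state and a bond order of 0.37 for N7-C6. N3-C9 has made 31% of its change in bond order. N7-C6 has made 38% of its change in bond order. On average the two forming bonds stand at 35% of their change in bond order. The blind forecast that the transition state would be central does not hold: this is an early transition state.

I also check the bonds inside the partners. The calculation has a bond order of 1.39 for N3-N5 at the transition state, a bond order of 2.10 for N7-N5 and a bond order of 1.51 for C9-C6.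

Now the frontier orbitals of the two partners. The gap from the HOMO of partner B to the LUMO of partner A at B3LYP-D3(BJ)/def2-SVP, 5.2 eV, is smaller than the gap from the HOMO of partner A to the LUMO of partner B at B3LYP-D3(BJ)/def2-SVP, 7.6 eV.

That leaves the cost, the last item on my list. Barriers are counted from the separated molecules; unless something else is named they are given in free energy (harmonic, 1 atm), in the gas phase, at ωB97M-V/def2-TZVP//B3LYP-D3(BJ)/def2-SVP.

I split the climb into its parts before I take its height. The 25.1 kcal/mol of electronic energy to distort partner A, the 8.1 kcal/mol of electronic energy to distort partner B and the electronic interaction energy of -24.0 kcal/mol between them add up to the barrier of 9.2 kcal/mol in electronic energy above the separated molecules at B3LYP-D3(BJ)/def2-SVP in the gas phase.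

Where does the step end? The two sides are separated by a reaction energy of -12.0 kcal/mol in free energy (harmonic, 1 atm) between the separate, relaxed molecules of the two sides at ωB97M-V/def2-TZVP//B3LYP-D3(BJ)/def2-SVP in the gas phase.

Now the height of the climb itself. With the saddle point and the minima on both sides kept as optimised at B3LYP-D3(BJ)/def2-SVP, the barrier in free energy (harmonic, 1 atm) above the separated molecules in the gas phase comes to 25.6 kcal/mol at B3LYP-D3(BJ)/def2-SVP, 30.8 kcal/mol at B3LYP-D3(BJ)/def2-TZVP, 30.9 kcal/mol at M06-2X/6-311+G(d,p), 30.7 kcal/mol at ωB97X-D/def2-SVP and 33.4 kcal/mol at ωB97M-V/def2-TZVP. The blind forecast of 28.5 kcal/mol for the barrier in free energy (harmonic, 1 atm) above the separated molecules at ωB97M-V/def2-TZVP//B3LYP-D3(BJ)/def2-SVP in the gas phase lies 4.9 kcal/mol under the calculated value.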